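Question: for the step `C[N:7]=[C:2]1[N-]N[CH+:9][CH2:6]1>>C[NH:7][c:2]1n[nH][cH:9][cH:6]1`, how high is the barrier, how long are the two bonds to the moving hydrogen at the transition state, and what kind of transition state is it?

The forecaster thought at once of an intramolecular hydrogen transfer, with the ring expected to go from a charge-separated form to an aminopyrazole. The drawn structures can be read directly. In the reactant `C[N:7]=[C:2]1[N-]N[CH+:9][CH2:6]1` the hydrogen H6 is bonded to the ring carbon C6, and C6 is bonded to C2, which bears the exocyclic nitrogen N7 with its methyl group. A formal positive charge is drawn on C9 and a formal negative charge on the ring nitrogen next to C2. In the product `C[NH:7][c:2]1n[nH][cH:9][cH:6]1` the former H6 is bonded to N7. Between the two pictures C6-H6 breaks and N7-H6 forms. The reacting atoms C6, C2, N7 and H6 make up a ring of four atoms at the transition state.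

The forecaster reasoned that a hydrogen inside such a four-membered arrangement could not line up with both the carbon and the nitrogen, so that the barrier should have a lower limit set by geometry. It reasoned further that the polarised reactant should have a weakened bond from carbon to hydrogen at C6. The forecaster judged the imine nitrogen to be a reasonable acceptor, and it thought that the methyl group would help it take up the hydrogen. The change as a whole was expected to release much energy, which should bring the barrier below that of an unactivated shift of the same kind. For the geometry the forecaster pictured a hydrogen roughly shared between C6 and N7, with the bond to carbon expected to be stretched and the bond to nitrogen expected to be a little the longer of the two. The forecaster argued that the energy release and the awkward four-centred geometry should pull in opposite directions, and it concluded that the transition state would be central.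

Now the calculation, geometry before energy. The hydrogen has a C6-H6 distance of 1.09 Å in the reactant as the data set optimised it, and an N7-H6 distance of 1.01 Å in the product as the data set optimised it. The saddle point shows lengths of 1.38 Å for C6-H6 and 1.44 Å for N7-H6 at the transition state. For the electronic side, bond orders are Wiberg bond orders in the IAO basis and charges are IAO charges, at B3LYP-D3(BJ)/def2-SVP on the data set's geometries. On how much each bond has changed: C6-H6 has made 53% of its change in bond order at the transition state, and N7-H6 has made 41% of its change in bond order. For the pair, the two forming and breaking bonds have made 47% of their change in bond order on average. The charge on the moving atom is 0.17 e on H6 in the reactant as the data set optimised it and 0.27 e on H6 at the transition state.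

For the energies, what follows is electronic energy at ωB97X-D3/def2-TZVP in the gas phase wherever nothing else is named, with each barrier counted from the reactant as the data set optimised it. The energies at ωB97X-D3/def2-TZVP are those of the data set of Grambow, Pattanaik and Green; the set checked that the motion of the imaginary mode fits the bonds that change and reports no path followed down from the saddle point; bond orders, charges and any energy named at B3LYP-D3(BJ)/def2-SVP are ours, on the data set's geometries. The data set lists this step in the opposite direction: the side told here as the reactant is the one that it lists as the product, and the barrier told here is counted from the data set's own energies of the saddle point and of that side. The calculation gives a barrier of 54.2 kcal/mol in electronic energy at ωB97X-D3/def2-TZVP in the gas phase (above the reactant as the data set optimised it). Between the two sides it gives a reaction energy of -38.3 kcal/mol in electronic energy at ωB97X-D3/def2-TZVP in the gas phase (between the two sides as the data set optimised them). For the way back it gives a reverse barrier in electronic energy at ωB97X-D3/def2-TZVP in the gas phase (above the product as the data set optimised it) that comes to 92.6 kcal/mol.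

The verdicts, item by item. On the breaking bond: the blind forecast of 1.38 Å for C6-H6 at the transition state was exactly right, which counts as a hit. On the forming bond: the forecast of 1.40 Å for N7-H6 was 0.04 Å too short, which counts as a hit. On the kind of transition state: the blind forecast that the transition state would be central holds: this is a central transition state. On the barrier: the blind forecast of 30.0 kcal/mol for the barrier in electronic energy at ωB97X-D3/def2-TZVP in the gas phase (above the reactant as the data set optimised it) was 24.2 kcal/mol too low.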